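As drawn in `F[C:2]F.COC(=O)[C:5]1=[CH:6]CCC1=O>>COC(=O)[C@@:5]12C(=O)CC[C@@H:6]1[C:2]2(F)F`, C2 carries two fluorine atoms and nothing else, C5 carries a methyl ester group and the ketone carbon of a ring, and C6 carries one hydrogen and a ring methylene group. The step drawn here, read from left to right, is an addition of a singlet carbene to an alkene (cyclopropanation). The left side holds two molecules. One is difluorocarbene, `F[C:2]F`, whose carbon C2 has only two bonds. The other, `COC(=O)[C:5]1=[CH:6]CCC1=O`, contains a ring of five carbon atoms: C5, C6, two methylene groups in a row, and the ketone carbon, which closes the ring back onto C5. The right side holds one molecule, `COC(=O)[C@@:5]12C(=O)CC[C@@H:6]1[C:2]2(F)F`. Its new bonds are C2-C5 and C2-C6, and no bond drawn on the left is gone. C5-C6 drops to a single bond. C2, C5 and C6 make up a three-membered ring, which shares the C5-C6 edge with the five-membered ring. In the product, C2 has four bonds, two of them to fluorine. C5 is bonded to the ester carbon, the ketone carbon, C2 and C6, and bears no hydrogen. The product is drawn with a defined configuration at both C5 and C6. The comparison is of electronic energies in the gas phase; both levels are run on one set of geometries, from B3LYP-D3(BJ)/def2-SVP; by reaction energy is meant the difference between the separate, relaxed molecules of the two sides. The reaction energy of this step is -45.6 kcal/mol at B3LYP/def2-SVP, -49.8 kcal/mol at B3LYP-D3(BJ)/def2-SVP: a shift of -4.2 kcal/mol. For this class (134 counted steps), the median shift is -4.2 kcal/mol, with eight of ten between -7.1 kcal/mol and -3.4 kcal/mol; this step is among those counted and lies inside that span. As to a further step of the class, take 4.2 kcal/mol off the value at B3LYP/def2-SVP, and the result estimates its reaction energy at B3LYP-D3(BJ)/def2-SVP, allowing 2.9 kcal/mol (how far the span above reaches from its median); such a margin covers the move from one level to the other and says nothing of the error left at the second. Worked on this step, -45.6 kcal/mol less 4.2 kcal/mol makes -49.8 kcal/mol: the value at B3LYP-D3(BJ)/def2-SVP, to the tenth.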